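`C[C:1](C)=[CH:3]C(F)F.C1CC1[C:10](=[O:8])[O:6][OH:2]>>C[C:1]1(C)[C@@H:3](C(F)F)[O:2]1.C1CC1[C:10]([OH:8])=[O:6]`

`C[C:1](C)=[CH:3]Br.C1CC1[C:10](=[O:8])[O:6][OH:2]>>C[C:1]1(C)[C@@H:3](Br)[O:2]1.C1CC1[C:10]([OH:8])=[O:6]`

The pair shown is made of two reactions of a single class: each time, from left to right as drawn, an epoxidation of an alkene by a peracid (the Prilezhaev reaction).

A single group separates the two reactions: the difluoromethyl member carries a difluoromethyl group on C3, and the bromo member carries a bromine atom there. The left-hand side of each reaction holds two molecules. One is an alkene, with two methyl groups on C1 and a double bond between C1 and C3. The other is a peracid, in which a cyclopropyl ring is attached to C10, O8 is double-bonded to C10, and the chain runs on from C10 through O6 and O2 to H2. The right-hand side also holds two molecules: a three-membered ring made of C1, C3 and O2, and a carboxylic acid with the former H2 on O8. For both members, the bonds C1-O2, C3-O2 and H2-O8 are new on the right-hand side, while O2-H2 and O2-O6 are gone. C1-C3 drops to a single bond, C10-O8 drops to a single bond, and O6-C10 rises to a double bond. The changed group is bonded directly to C3, an atom whose bonds change. On the left-hand side, C3 is an end of the carbon-carbon double bond; on the right-hand side, it is a ring atom bonded to O2.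

Lower means further towards the negative; at 1.0 kcal/mol or less apart, two reaction energies are too close to call; a reaction energy is, for both members, the difference between the separate, relaxed molecules of the two sides, left-hand side subtracted from right-hand side; the structures of reactants and products were optimised once, at B3LYP-D3(BJ)/def2-SVP, and both levels use them; the reaction energies compared are electronic ones, for the gas phase.

At B3LYP-D3(BJ)/def2-SVP, -50.3 kcal/mol is computed as the reaction energy of the difluoromethyl member, -50.3 kcal/mol as that of the bromo member: to the tenth the two values agree, too close to call.

The difluoromethyl member has a reaction energy of -46.5 kcal/mol at B3LYP-D3(BJ)/def2-TZVP, the bromo member one of -47.7 kcal/mol, so that the bromo member lies 1.2 kcal/mol lower.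

On paper, the bromo member's reaction forwards and the difluoromethyl member's backwards add up to an exchange, whose energy is the bromo member's reaction energy less the difluoromethyl member's.

As the level changes, the difluoromethyl member's reaction energy shifts by +3.8 kcal/mol, the bromo member's by +2.6 kcal/mol; the difference was 0.0 kcal/mol and becomes -1.2 kcal/mol: a change of 1.2 kcal/mol.

For this class the count runs over 756 pairs, which draw on 492 reactions: by size, reaction energies shift by 2.8 kcal/mol in the median and differences change by 0.2 kcal/mol; eight in ten differences change by no more than 0.5 kcal/mol; ranking is possible at B3LYP-D3(BJ)/def2-SVP for 418 pairs: at B3LYP-D3(BJ)/def2-TZVP the ranking comes out the same in 401, opposite in none, too close to call in 17; the pairs counted for the class include this pair.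

If a pair is a new one of this class, the difference at B3LYP-D3(BJ)/def2-SVP serves as the estimate at B3LYP-D3(BJ)/def2-TZVP, to within 0.5 kcal/mol eight times out of ten; the lower member stays the lower in 401 of 418 pairs that can be ranked; a difference changes by 0.2 kcal/mol in the median, a reaction energy on its own shifts by 2.8 kcal/mol: at least twice as much; the 0.5 kcal/mol reflects how the differences scatter, not how accurate either level is.

The rule, applied to this pair, misses by 1.2 kcal/mol, outside the 0.5 kcal/mol allowed; at B3LYP-D3(BJ)/def2-SVP no lower member can be named, while at B3LYP-D3(BJ)/def2-TZVP the bromo member lies lower.

How often such an estimate holds was counted on some computed cases of the class; for further cases it may hold less often.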